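The forecaster saw `C[N:4]=[N+:9]=[N-:7].CC(C)O[C:8]1=[CH:5]CCC1>>CC(C)O[C@:8]12CCC[C@H:5]1[N:7]=[N:9][N:4]2C` and reasoned that the isopropoxy group on C8 should make the double bond electron rich. As drawn, from left to right, this step is a 1,3-dipolar cycloaddition of an azide to an alkene. Partner A is `C[N:4]=[N+:9]=[N-:7]`, which bears N4, N7 and N9, and partner B is `CC(C)O[C:8]1=[CH:5]CCC1`, which bears C5 and C8.

Read off the drawing, N4-C8 and N7-C5 are the two bonds that form, the C8-C5 double bond drops to a single bond, and N4-N9 drops to a single bond. The product carries a five-membered ring of N4, N9, N7, C5 and C8, fused to the five-membered carbon ring of partner B. C5 carries one hydrogen, C8 carries the oxygen, and N4 carries the methyl group.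

The forecaster reasoned that the isopropoxy group should place the nucleophilic character mainly on C5. It reasoned that the terminal nitrogen N7 should be the more electrophilic end of partner A. The main flow of electrons would then run from C5 into N7, and that bond would be the more advanced one. N4-C8 was expected to lag and to be noticeably longer than N7-C5.

For the barrier, the forecaster argued that the alkoxy group should help by narrowing the frontier gap. It argued that the substituted ring alkene and the isopropoxy group should add cost at the new quaternary centre. The forecaster weighed those two effects against each other and expected a barrier from their balance. It reasoned that partly formed bonds and a strongly exothermic step should place the transition state about midway, and so it expected a central one.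

Now the saddle point itself, starting with the contact at C5. The optimised structure has N7-C5 at 2.07 Å at the transition state. The forecast of 2.08 Å for N7-C5 came out 0.01 Å too long, which counts as a hit. The other new contact, at C8, comes to N4-C8 at 2.29 Å. The forecast of 2.40 Å for N4-C8 came out 0.11 Å too long, which counts as a hit. For scale, the finished ring in the calculation has N7-C5 at 1.48 Å at the product end of the path and N4-C8 at 1.46 Å.

Next come the electrons in those bonds. The bond orders are of Wiberg's kind, in the IAO basis and the charges are IAO charges, at B3LYP-D3(BJ)/def2-SVP. The two new bonds carry a bond order of 0.41 for N7-C5 at the transition state and a bond order of 0.23 for N4-C8. For the bonds already present, the structure has a bond order of 1.40 for C8-C5, a bond order of 1.44 for N4-N9 and a bond order of 1.99 for N9-N7. N7-C5 has covered 41% of the way to its product bond order, and N4-C8 has covered 24% of the way to its product bond order. The two forming bonds have made 33% of their change in bond order on average. The blind forecast that the transition state would be central does not hold: the transition state is early. Along the path the bonds change in one stage. Along the path N7-C5 changes before N4-C8.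

That leaves the price of reaching this point, and with it the energies. Unless the sentence names something else, read every energy as electronic energy at B3LYP-D3(BJ)/def2-TZVP on geometries from B3LYP-D3(BJ)/def2-SVP in the gas phase and every barrier as measured from the separated molecules. The bill opens with an electronic distortion energy of partner A of 24.6 kcal/mol at B3LYP-D3(BJ)/def2-SVP in the gas phase. Next to it stands an electronic distortion energy of partner B of 8.2 kcal/mol at B3LYP-D3(BJ)/def2-SVP in the gas phase. Against these comes an electronic interaction energy of -20.8 kcal/mol between the two distorted partners at the transition state at B3LYP-D3(BJ)/def2-SVP in the gas phase. The 24.6 kcal/mol of electronic energy to distort partner A, the 8.2 kcal/mol of electronic energy to distort partner B and the electronic interaction energy of -20.8 kcal/mol between them add up to the barrier of 12.0 kcal/mol in electronic energy above the separated molecules at B3LYP-D3(BJ)/def2-SVP in the gas phase. Across the whole step, the calculation has a reaction energy of -23.9 kcal/mol in electronic energy between the separate, relaxed molecules of the two sides at B3LYP-D3(BJ)/def2-TZVP//B3LYP-D3(BJ)/def2-SVP in the gas phase. The last energy to read is a 16.9 kcal/mol barrier in electronic energy above the separated molecules at B3LYP-D3(BJ)/def2-TZVP//B3LYP-D3(BJ)/def2-SVP in the gas phase. The blind forecast of 18.0 kcal/mol for the barrier in electronic energy above the separated molecules at B3LYP-D3(BJ)/def2-TZVP//B3LYP-D3(BJ)/def2-SVP in the gas phase came out 1.1 kcal/mol too high, which counts as a hit. On the same geometries the more reliable ωB97M-V/def2-TZVP gives this step a barrier of 19.2 kcal/mol and a reaction energy of -34.6 kcal/mol.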